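Question: for the reaction below, name the bonds that change, place the transition state on the path and give the barrier.

The drawn reaction is `CC(C)(C)c1cc[c:1]([O:4][C:7](C)=[S:6])cc1>>CC(C)(C)c1cc[c:1]([S:6][C:7](C)=[O:4])cc1`. On the left, C1 is a ring carbon of a benzene ring with a tert-butyl group para to it, and C1 carries O4. O4 is joined to C7, which bears a methyl group and a double bond to S6. On the right, C1 carries S6, S6 is joined to C7, and C7 bears the same methyl group and a double bond to O4. On each side C1 has one bond outside the ring, and that bond is what moves. C7 is bonded to O4 and to S6 on both sides of the arrow, so C1 trades one neighbour of C7 for the other. The tert-butyl group and the methyl group keep their places, and the two sides are isomers.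

C1-S6 forms and C1-O4 breaks. O4-C7 rises to a double bond and C7-S6 drops to a single bond. The step drawn here, read from left to right, is a 1,3 shift of an aryl group from oxygen to sulfur in O-aryl thiono compounds. The path runs in one stage.

The answer now goes along that path, from the reactant end to the product end, and it needs its conventions. Here the level is B3LYP-D3(BJ)/def2-SVP in the gas phase, energies are told in electronic energy and a barrier is measured from the minimum at the reactant end of the path, save where something else is named. Bond orders are Wiberg bond orders in the IAO basis.

The two bonds to read along the path are C1-S6 and C1-O4, both at C1, with S6 and O4 at their outer ends. 26% into the stretch of the path in which the bonds change, the electronic energy at B3LYP-D3(BJ)/def2-SVP in the gas phase stands at 33.5 kcal/mol above the minimum at the reactant end of the path; C1-S6 is 2.43 Å long (bond order 0.22), C1-O4 is 1.66 Å long (0.73).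

Where does the transition state lie? 49% of the stretch of the path in which the bonds change lies before the transition state. How far have C1-S6 and C1-O4 come there in bond order? At the transition state the two forming and breaking bonds stand, on average, at 53% of their change in bond order; under 40% counts as early and over 60% as late, so it is central; the per cent of the stretch measures something else, the place on the way. How high does the energy stand at that transition state? The calculation finds a barrier of 42.4 kcal/mol in electronic energy above the minimum at the reactant end of the path at B3LYP-D3(BJ)/def2-SVP in the gas phase. Beside it stands a barrier of 44.6 kcal/mol in electronic energy above the minimum at the reactant end of the path at ωB97M-V/def2-TZVP//B3LYP-D3(BJ)/def2-SVP in the gas phase.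

The path goes on past the transition state, and C1-S6 and C1-O4 are again the bonds to read. 74% into the stretch of the path in which the bonds change, the electronic energy at B3LYP-D3(BJ)/def2-SVP in the gas phase stands at 31.9 kcal/mol above the minimum at the reactant end of the path; C1-S6 is 2.14 Å long (bond order 0.84), C1-O4 is 2.11 Å long (0.12). From the point at 74% of that stretch the energy has 42.9 kcal/mol yet to fall to the minimum at the product end of the path. The step has a reaction energy that comes to -11.0 kcal/mol in electronic energy between the minima at the two ends of the path at B3LYP-D3(BJ)/def2-SVP in the gas phase.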